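Look at what sits on the reacting atoms in `[CH3:8][OH:5].C/[N:3]=[CH:2]/c1ccc(F)cc1>>[CH2:8]=[O:5].C[NH:3][CH2:2]c1ccc(F)cc1`. On the left you have an alcohol carbon, C8, with three hydrogens, one of them H8, and O5 bound to it, and O5 in turn carries H5. The partner is the imine: C2 carries a hydrogen and a phenyl ring with a fluorine para to C2, and N3 carries a methyl group. As drawn, from left to right, this step is an uncatalysed transfer of two hydrogens from an alcohol to an imine. What must change? H8-C8 breaks and H8-C2 forms, so H8 goes from carbon to carbon. O5-H5 breaks and H5-N3 forms, so H5 goes from oxygen to nitrogen. C8-O5 rises to a double bond and C2-N3 drops to a single bond.

What would you expect from the structures alone? The forecaster reasoned that moving H5 from O5 to N3 would be the easy half. It expected O5-H5 to change before H8-C2. It reasoned that a partly protonated N3 would make C2 electrophilic, and that the hydride moving from C8 to C2 should set the height of the barrier. The forecaster reasoned that methanol should be a poor hydride donor with no metal or base to help, and that the barrier would pay for this. It expected the transition state to be central, with the proton move far along and the hydride move roughly halfway. It concluded that this unevenness should make the path run in two stages through a single transition state, proton then hydride.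

Now walk the path. What follows is electronic energy at B3LYP-D3(BJ)/def2-SVP in the gas phase wherever nothing else is named, with each barrier counted from the complex of the two partners. Bond orders are Wiberg bond orders in the IAO basis. Start with the two travelling hydrogens, H8 and H5, and the four bonds that hold them or will hold them. 5% into the stretch of the path in which the bonds change, the electronic energy at B3LYP-D3(BJ)/def2-SVP in the gas phase stands at 16.5 kcal/mol above the complex of the two partners; H8-C2 is 1.92 Å long (bond order 0.05), H5-N3 is 1.55 Å long (0.18), H8-C8 is 1.11 Å long (0.90), O5-H5 is 0.99 Å long (0.70).

Where does the transition state lie? The transition state comes at 47% of the stretch of the path in which the bonds change. The blind forecast that the transition state would be central holds: the four forming and breaking bonds have made 56% of their change in bond order at the transition state, on average: by that measure (under 40% early, over 60% late) it is central; where it lies on the way, in per cent of the stretch, is another measure. How high is the climb to it? The calculation gives a 40.1 kcal/mol barrier in electronic energy above the complex of the two partners at ωB97M-V/def2-TZVP//B3LYP-D3(BJ)/def2-SVP in the gas phase. On the path you are walking, the climb comes to a 35.5 kcal/mol barrier in electronic energy above the complex of the two partners at B3LYP-D3(BJ)/def2-SVP in the gas phase. The blind forecast of 39.0 kcal/mol for the barrier in electronic energy above the complex of the two partners at B3LYP-D3(BJ)/def2-SVP in the gas phase was 3.5 kcal/mol too high.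

Do the bonds change together or one after the other? Along the path H5-N3 changes before H8-C2, and along the path O5-H5 changes before H8-C8. The blind forecast that O5-H5 would change before H8-C2 along the path stays open: the calculation does not settle it. As for the shape of the path, the forecast that the path would run in two stages does not hold: the path has a single stage.

Now return to H8-C2 and H5-N3, the two new bonds, along with H8-C8 and O5-H5. 98% into the stretch of the path in which the bonds change, the electronic energy at B3LYP-D3(BJ)/def2-SVP in the gas phase stands at 18.8 kcal/mol above the complex of the two partners; H8-C2 is 1.13 Å long (bond order 0.84), H5-N3 is 1.02 Å long (0.86), H8-C8 is 1.92 Å long (0.07), O5-H5 is 1.83 Å long (0.05). At 98% of that stretch the path is not yet at its end: the energy there lies 9.6 kcal/mol above the minimum at the product end of the path. Then comes a reaction energy in electronic energy between the minima at the two ends of the path at B3LYP-D3(BJ)/def2-SVP in the gas phase that comes to 9.2 kcal/mol.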